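We start at the reactant end of the path, with every bond where the drawing puts it: `C[Si](C)(C)[C:1]1=[CH:5]CCC[C@@H:6]1[N:2]=[N+:4]=[N-:7]>>C[Si](C)(C)[C:1]1=[CH:6]CCC[C@H:5]1[N:7]=[N+:4]=[N-:2]`. Let us read the left side slowly. We have a ring of six carbon atoms. C1 carries the trimethylsilyl group and is doubly bonded to C5, which carries one hydrogen. On its other side C1 is joined to C6, which carries one hydrogen and the azide group. That group is a chain of three nitrogen atoms: N2 sits on C6, N4 stands in the middle with a formal positive charge, and N7 is the outer atom with a formal negative charge. The other three ring atoms are methylene carbons, and they link C5 back to C6. On the left, N7 and C5 share no bond. Now the right side: the azide group stands on C5, attached through N7, and the double bond joins C1 and C6. Comparing the two sides, N7-C5 forms and N2-C6 breaks. C6-C1 rises to a double bond, and C1-C5 drops to a single bond.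

As drawn, from left to right, this step is a [3,3]-sigmatropic shift of an allylic azide (Winstein rearrangement). The two sides of this step are mirror images of one molecule, which a drawing without stereo marks does not show: the step is degenerate.

Now we walk along the path, and for that we fix our terms. What follows is electronic energy at B3LYP-D3(BJ)/def2-SVP in the gas phase wherever nothing else is named, with each barrier counted from the minimum at the reactant end of the path. Bond orders are Wiberg bond orders in the IAO basis and charges are IAO charges.

We keep our eyes on N7-C5 and N2-C6: 25% into the stretch of the path in which the bonds change, the electronic energy at B3LYP-D3(BJ)/def2-SVP in the gas phase stands at 19.0 kcal/mol above the minimum at the reactant end of the path; N7-C5 is 2.48 Å long (bond order 0.11), N2-C6 is 1.86 Å long (0.59).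

Where does the transition state lie? The transition state comes at 50% of the stretch of the path in which the bonds change. How far have the two bonds come there? The two forming and breaking bonds have made 50% of their change in bond order at the transition state, on average: by that measure (under 40% early, over 60% late) it is central; where it lies on the way, in per cent of the stretch, is another measure. How high is the climb? The climb comes out as a barrier in electronic energy above the minimum at the reactant end of the path at B3LYP-D3(BJ)/def2-SVP in the gas phase that comes to 23.7 kcal/mol. Beside it stands a barrier in electronic energy above the minimum at the reactant end of the path at ωB97M-V/def2-TZVP//B3LYP-D3(BJ)/def2-SVP in the gas phase that comes to 27.0 kcal/mol.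

Do N7-C5 and N2-C6 change together or one after the other? Along the path N7-C5 lags behind N2-C6. For each of these two bonds the calculation marks a midpoint: N2-C6 reaches half of its change at 35% of the stretch of the path in which the bonds change, and N7-C5 reaches half of its change at 65% of that stretch. Along the path the bonds change in one stage.

Take N7-C5 and N2-C6 once more, on the other side of the saddle point: 99% into the stretch of the path in which the bonds change, the electronic energy at B3LYP-D3(BJ)/def2-SVP in the gas phase stands at 8.9 kcal/mol above the minimum at the reactant end of the path; N7-C5 is 1.56 Å long (bond order 0.84), N2-C6 is 2.74 Å long (0.03). At 99% of that stretch the path is not yet at its end: the energy there lies 8.9 kcal/mol above the minimum at the product end of the path. The calculation finds a reaction energy in electronic energy between the minima at the two ends of the path at B3LYP-D3(BJ)/def2-SVP in the gas phase that comes to 0.0 kcal/mol.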